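The bonds stay in place on both sides of the step, and each molecule ends as it began, drawn alike at start and end. On the board we put `[c:7]1([c:1]([c:5]([nH]c2c1cccc2)=[O:6])-[c:4]1[cH:9]ccc[c:8]1[CH3:2])-[c:3]1ccncc1`, molecule A, and `[c:16]1(-[c:11]2ccc(F)cc2)cc([c:15]([n:12]1-[c:10]1[cH:17]ccc[c:13]1C)C)CN1CCN(C)CC1`, molecule B. Each shows the passage of two joined aromatic rings through a common plane. In both drawings one partner on the axis is a benzene ring with a methyl group as its only other substituent. The source of both geometries and energies is a neural network potential, OrbMol v2. The other partner is where we part ways: in molecule A the bond C4-C1 reaches a carbon of a quinolinone ring, and in molecule B the bond N12-C10 reaches the nitrogen of a pyrrole ring. These molecules differ in more than the groups beside the axis. Molecule A holds a fused benzene ring and a pyridine ring, while molecule B holds a fluorophenyl ring and a methylpiperazine arm joined through a methylene link.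

Let us take the quinolinone first. Next to the axis of molecule A, C9 bears a hydrogen, C8 bears a methyl group, C5 bears a carbonyl oxygen and C7 bears an aryl ring. Which atoms meet as the rings pass each other? At the saddle point C8 of molecule A faces C5 and C9 faces C7. We follow the angle along the path. In the first minimum the twist of one ring against the other of molecule A is about 70°, at the transition state 8°, in the second minimum about 70°. Now we hunt for contacts along the way. Where C8 of molecule A passes C5, the nearest approach is H2···O6 at 2.27 Å. We also keep an eye on the pyridine ring, which hangs on the neighbouring carbon. The group joined through C7-C3 of molecule A turns as well. Numbers mean gas-phase electronic energy, counted from the first minimum. On the board we write a saddle point 26.1 kcal/mol above the start for molecule A. Each barrier comes from one starting conformer only. The end minus the start of molecule A is 0.0 kcal/mol, too little to call one the lower. The potential was fitted to ωB97M-V/def2-TZVPD.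

Now the pyrrole, where N12 sits in the ring between C15 and C16. Of the four atoms beside the axis of molecule B, C15 bears a methyl group, C16 bears an aryl ring, C17 bears a hydrogen and C13 bears a methyl group. Again we pair the atoms as they meet. At the saddle point C16 of molecule B faces C17 and C15 faces C13. The angle goes on the board beside the earlier one. The angle between the two ring planes of molecule B goes from about 75° in the first minimum to 13° at the saddle point and to about 75° in the second minimum. The fluorophenyl ring on C16 sweeps by next. Where C16 of molecule B passes C17, C11···H17 closes to 2.14 Å at the saddle point. Beneath it we write a saddle point 34.1 kcal/mol above the start for molecule B. Each molecule has a single located saddle point here, and others may exist. The second minimum of molecule B sits 1.1 kcal/mol above the first. Which molecule climbs further? Molecule B has the higher barrier, 8.0 kcal/mol above that of molecule A.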